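`CC[C:5](/[CH:8]=[N:9]/C1CCCC1)=[N+:7]=[N-:6]`

On the left an ethyl group sits on the diazo carbon C5, a cyclopentyl group sits on the imine nitrogen N9, and the carbon between them, C8, carries one hydrogen: `CC[C:5](/[CH:8]=[N:9]/C1CCCC1)=[N+:7]=[N-:6]>>CC[c:5]1[cH:8][n:9](C2CCCC2)[n:6][n:7]1`

The step drawn here, read from left to right, is a ring closure of an alpha-diazoimine to a 1,2,3-triazole.

The starting material is an open chain in which the diazo group and the imine are joined through the C8-C5 single bond. The diazo group is drawn with a formal positive charge on N7 and a formal negative charge on its end nitrogen N6. Both sides hold the same atoms, so the product is an isomer of the starting material: one molecule on the left, one molecule on the right, with nothing lost and nothing added. The product is a five-membered ring of two carbons and three nitrogens, drawn with no formal charge on any atom. The one new bond is N9-N6, which joins the end of the diazo group to the imine nitrogen and closes the ring. No pair of bonded atoms comes apart: every bond of the open chain is still there in the ring, some with a different order. In the ring written with alternating bonds, C8-C5 rises to a double bond, and N9-C8 and C5-N7 each drop to a single bond.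

Throughout this class one molecule becomes another; both reaction energies are taken between the minima at the two ends of the path, the reactant side's energy being taken off the product side's; a single level serves throughout, B3LYP-D3(BJ)/def2-SVP in the gas phase, for geometries and harmonic frequencies too; for the free energies every species is an ideal gas at 1 atm and 298.15 K; the entropy term is minus the temperature times the change of entropy, product side less reactant side, a plus sign for entropy lost. For this step the calculation gives a reaction energy of -24.9 kcal/mol in electronic energy and of -20.9 kcal/mol in free energy: its correction is +4.0 kcal/mol. Zero-point energy and thermal enthalpy give +1.4 kcal/mol of the correction, the entropy term +2.6 kcal/mol. For the 676 computed steps of whatever class in which one molecule becomes another, the largest with 25 non-hydrogen atoms, the median of the corrections is +0.7 kcal/mol and four in five fall between -1.7 kcal/mol and +3.7 kcal/mol; for a step whose class is not counted, that gives the rule by the count of molecules: the electronic reaction energy as it stands, margin 3.7 kcal/mol. Among 39 counted steps of this class the median correction is +3.4 kcal/mol; +2.9 kcal/mol to +3.9 kcal/mol holds four in five; the step told here stands over that range. Knowing the class sharpens the estimate: add 3.4 kcal/mol to the electronic reaction energy of a further step to reach the one in free energy, margin 0.5 kcal/mol, the greatest distance from the median inside that range; at least four in five of the counted steps lie within it; the two margins come from how far the corrections scatter; the error of the level itself is in neither. On this step the rule by the count of molecules adds nothing: -24.9 kcal/mol against -20.9 kcal/mol computed, 4.0 kcal/mol apart, outside the count's margin of 3.7 kcal/mol. With the class known, -24.9 kcal/mol plus 3.4 kcal/mol comes to -21.5 kcal/mol, which leaves 0.6 kcal/mol to the computed -20.9 kcal/mol, outside the class's margin of 0.5 kcal/mol; the nearer estimate is the class's.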